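`C=C(/[C:1](C)=[CH:8]\O)[NH:4]C`

As drawn, a methyl group and one hydrogen sit on N4, a hydroxyl group and one hydrogen sit on C8, and a methyl group sits on C1: `C=C(/[C:1](C)=[CH:8]\O)[NH:4]C>>C=C1[C-:1](C)[C@@H:8](O)[N@@H+:4]1C`.

This step is classed by the bonds that change in it: a carbon-nitrogen bond forms and a carbon-carbon double bond becomes a single bond; the other members are steps that start from one molecule, taken from a public data set and computed anew, that share this pattern. Membership goes by the changing bonds and by which of them share an atom, not by what else the molecule bears; the largest member has 10 non-hydrogen atoms.

What is the reactant? It is one open molecule with two carbon-carbon double bonds joined by a single bond, a diene. One double bond runs from a methylene end to an unlabelled carbon that carries N4. That unlabelled carbon is joined by a single bond to C1, and the second double bond runs from C1 to C8. The nitrogen is an amine nitrogen, and the hydroxyl group stands at the far end of the diene from the methylene end.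

Which atoms are linked by the change? Along the chain, two carbons stand between N4 and C8: the unlabelled carbon and C1. The new bond N4-C8 forms between the amine nitrogen and the hydroxyl-bearing carbon. C1-C8 drops to a single bond.

What is new in the product? It holds a four-membered ring of three carbons and one nitrogen, with the methylene group on the ring as an exocyclic double bond.

What does each reacting atom now bear? N4 has a positive formal charge. C1 has a negative formal charge. C8 has four single bonds, and both C8 and N4 are drawn with a defined configuration.

One level throughout, B3LYP-D3(BJ)/def2-SVP, geometries and harmonic frequencies included; 298.15 K, an ideal gas at 1 atm; in this class one molecule passes through the saddle point; each barrier is taken from the minimum at the reactant end of the path. From electronic to Gibbs free energy a barrier adds three changes: zero-point energy, thermal enthalpy, and entropy times minus the temperature. In electronic energy the barrier is 63.6 kcal/mol, in free energy 61.1 kcal/mol: this step's correction comes to -2.5 kcal/mol. Four in five of 77 counted steps of the class show a correction from -2.6 kcal/mol to 0.0 kcal/mol, median -1.3 kcal/mol; this step's correction lies inside that range. On a further step of the class take 1.3 kcal/mol off the electronic barrier and keep a margin of 1.3 kcal/mol: that held in at least four of five counted steps. Checked on this step itself: 62.3 kcal/mol from the rule, 61.1 kcal/mol from the calculation, a distance of 1.2 kcal/mol, inside the margin.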